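Note to self, read the groups at the reacting atoms straight off the drawing: `COC(OC)[C:10](=[C:3]=[O:6])[C:5](C)=[O:8].CO[C:7]#[CH:4]>>COC(OC)[c:10]1[c:3](=[O:6])[c:7](OC)[cH:4][o:8][c:5]1C`. The step drawn here, read from left to right, is a [4+2] cycloaddition of an alpha-oxoketene with an alkyne to a 4H-pyran-4-one. The ketene partner is `COC(OC)[C:10](=[C:3]=[O:6])[C:5](C)=[O:8]`: C3 is the ketene carbon, with O6 as its oxygen, and C10 is the carbon next to it. On C10 sit a dimethoxymethyl group and an acetyl group. That acetyl group supplies C5 and its oxygen O8, and C5 carries a methyl group. The alkyne partner is `[CH:4]#[C:7]OC`, a terminal alkyne: C7 bears a methoxy group and C4 bears the hydrogen. The product, `CO[c:7]1[cH:4][o:8][c:5](C)[c:10](C(OC)OC)[c:3]1=[O:6]`, is one molecule, a six-membered ring with a single ring oxygen and a ring ketone. Two bonds form, both between the partners. O8-C4 joins the acetyl oxygen to the hydrogen-bearing alkyne end. O8 is the ring oxygen of the product. C3-C7 joins the ketene carbon to the methoxy-bearing alkyne carbon. No bond breaks in the drawing; the rest is a change of bond type inside the ring. C10-C3 drops to a single bond. O8-C5 drops to a single bond as well. C5-C10 rises to a double bond. C4-C7 is a triple bond on the left and a double bond on the right. The methoxy group on C7 and the dimethoxymethyl group on C10 flank the ring ketone at C3.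

Energies, geometries and harmonic frequencies alike come from B3LYP-D3(BJ)/def2-SVP, gas phase; throughout this class two molecules become one; each reaction energy is the difference between the separate, relaxed molecules of the two sides: what the product side has, less what the reactant side has. This step's reaction energy: -66.8 kcal/mol in electronic energy, -61.4 kcal/mol with zero-point energy; the correction is +5.4 kcal/mol. Zero-point energy is what vibrations hold even at absolute zero; one molecule made from two has more vibrations than the two had together. Whatever the class, over 22,029 computed steps in which two molecules become one, the largest with 28 non-hydrogen atoms, +4.5 kcal/mol is the median correction, and from +3.4 kcal/mol to +5.6 kcal/mol lie four in five; for a step whose class is not counted, that gives: electronic reaction energy plus 4.5 kcal/mol, margin 1.1 kcal/mol. That margin comes from the classes counted, most of them cycloadditions, and holds less often outside them. Counting this class alone, 277 steps give a median correction of +5.6 kcal/mol, four in five between +5.1 kcal/mol and +6.2 kcal/mol; this step lies inside that range. To estimate the reaction energy with zero-point energy of a further step of this class, add 5.6 kcal/mol to its electronic reaction energy and allow 0.6 kcal/mol, as far as that range reaches from the median; what the margin covers is the correction's spread, not the error of a reaction energy. For this step the coarser estimate is -62.3 kcal/mol, the computed value -61.4 kcal/mol: 0.9 kcal/mol away, inside the coarser rule's margin of 1.1 kcal/mol. By the class's median, -66.8 kcal/mol plus 5.6 kcal/mol, the estimate for this step is -61.2 kcal/mol: a gap of 0.2 kcal/mol to the computed -61.4 kcal/mol, inside the class's margin of 0.6 kcal/mol; the nearer estimate is the class's.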